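Let us start with what is drawn on the board. The reactant is `C[C:4](C)([NH:2][C:3](N)=[CH2:7])[CH3:5]`. N2 carries one hydrogen and sits between two carbons. On one side is C4, which bears three methyl groups, and one of those methyls is C5 with the hydrogen H5. On the other side is C3, which carries an amino group and is double-bonded to the terminal methylene C7. The products are `C[C:4](C)=[CH2:5]` and `[H]/[N:2]=[C:3](/N)[CH3:7]`, so we can read the bookkeeping straight off the two sides.

H5 leaves the methyl carbon, so C5-H5 breaks. The same hydrogen ends up on the former methylene, so C7-H5 forms. The link between the two fragments, C4-N2, breaks. Around these three events the drawn bonds shift by one place. C4-C5 rises to a double bond. N2-C3 rises to a double bond. C3-C7 drops to a single bond. If we walk along the reacting atoms, we pass C7, H5, C5, C4, N2 and C3 and are back at C7, and at the saddle point these atoms form a ring of six.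

Now to the cost of passing through that ring. We fix our convention once: energies are given in electronic energy at B3LYP-D3(BJ)/def2-SVP in the gas phase, unless something else is named, and a barrier is counted from the minimum at the reactant end of the path. The saddle point and the minima on both sides were optimised at that level, and every other level we write down is a single point on those geometries. How high is the barrier at the geometry's own level? How does the number look when we go down the list of the other levels, one name after another? And what becomes of the reaction energy?

For the barriers we fill one line of the board: on the geometries optimised at B3LYP-D3(BJ)/def2-SVP, the saddle point's and those of the minima on both sides, the barrier in electronic energy above the minimum at the reactant end of the path in the gas phase comes to 45.2 kcal/mol at B3LYP-D3(BJ)/def2-SVP, 46.2 kcal/mol at B3LYP/def2-SVP, 51.0 kcal/mol at M06-2X/def2-TZVP and 50.8 kcal/mol at ωB97M-V/def2-TZVP.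

The reaction energies get their own corner. At the geometry's own level the calculation gives a reaction energy of 4.2 kcal/mol in electronic energy between the minima at the two ends of the path at B3LYP-D3(BJ)/def2-SVP in the gas phase. Next on our list comes a reaction energy of 2.8 kcal/mol in electronic energy between the minima at the two ends of the path at B3LYP/def2-SVP//B3LYP-D3(BJ)/def2-SVP in the gas phase. Then the calculation gives a reaction energy of 4.1 kcal/mol in electronic energy between the minima at the two ends of the path at M06-2X/def2-TZVP//B3LYP-D3(BJ)/def2-SVP in the gas phase. The remaining entry is a reaction energy of 3.7 kcal/mol in electronic energy between the minima at the two ends of the path at ωB97M-V/def2-TZVP//B3LYP-D3(BJ)/def2-SVP in the gas phase.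

What is left is to write each barrier as a shift against the geometry's own level, in the same order of names. Set against B3LYP-D3(BJ)/def2-SVP, B3LYP/def2-SVP//B3LYP-D3(BJ)/def2-SVP moves the barrier, counted from the minimum at the reactant end of the path, by 1.0 kcal/mol, which counts as about the same, both in electronic energy in the gas phase. Set against B3LYP-D3(BJ)/def2-SVP, M06-2X/def2-TZVP//B3LYP-D3(BJ)/def2-SVP raises the barrier, counted from the minimum at the reactant end of the path, by 5.8 kcal/mol, both in electronic energy in the gas phase. Set against B3LYP-D3(BJ)/def2-SVP, ωB97M-V/def2-TZVP//B3LYP-D3(BJ)/def2-SVP raises the barrier, counted from the minimum at the reactant end of the path, by 5.6 kcal/mol, both in electronic energy in the gas phase.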